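`CC[CH:2]=[N+:8]=[N-:7].C1[CH:1]=[CH:9]1`

C2-C1 and N7-C9 have to be made in `CC[CH:2]=[N+:8]=[N-:7].C1[CH:1]=[CH:9]1>>CC[C@H:2]1[N:8]=[N:7][C@@H:9]2C[C@H:1]12`: what has to be broken for them? The step drawn here, read from left to right, is a 1,3-dipolar cycloaddition of a diazo compound to an alkene.

No bond is lost outright. C2-N8 drops to a single bond, and C1-C9 drops to a single bond.

What are the two molecules on the left? In the diazo compound, C2 carries an ethyl group and one hydrogen and is doubly bonded to N8. N8 bears the formal positive charge, and N7, at the end of the chain, the formal negative charge. The partner is cyclopropene, a ring of three carbons: C1 and C9 are the doubly bonded pair, each with one hydrogen, and the third carbon is a methylene.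

And the right side? It is one bicyclic molecule with no formal charges. A ring of five atoms runs through C2, N8, N7, C9 and C1, with a double bond between N8 and N7, and shares C1-C9 with a three-membered ring. C2, C1 and C9 are drawn as stereocentres, each with one hydrogen.

All energies are electronic energies in the gas phase; the geometries come from B3LYP-D3(BJ)/def2-SVP and stay the same at both levels; reaction energies are differences between the separate, relaxed molecules of the two sides. At M06-2X/def2-TZVP this step's reaction energy is -63.9 kcal/mol; at ωB97M-V/def2-TZVP it is -68.1 kcal/mol, a shift of -4.2 kcal/mol. In this class, with 719 steps counted, the shift has a median of -4.3 kcal/mol, eight of ten from -4.9 kcal/mol to -3.6 kcal/mol; this step, one of those counted, lies inside that span. On a further step of the class, the estimate of the reaction energy at ωB97M-V/def2-TZVP is the value at M06-2X/def2-TZVP less 4.3 kcal/mol, with a margin of 0.7 kcal/mol, that span's farthest reach from its median; the margin is on the shift between the two levels alone, not on how accurate either level is. For this step the rule yields -63.9 kcal/mol less 4.3 kcal/mol, that is -68.2 kcal/mol; at ωB97M-V/def2-TZVP the calculation gives -68.1 kcal/mol; the difference, 0.1 kcal/mol, is inside the margin.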